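Looking at the two structures on the board, the forecaster thought at once of a dipole adding across a double bond in a single move. Let us fix the names before we follow that thought: partner A is `CC[CH:7]=[N+:6]=[N-:5]`, which bears N5, N6 and C7, and partner B is `C[C:3]1=[CH:2]C1`, which bears C2 and C3. As drawn, partner A carries a chain of three atoms, C7, N6 and N5, with an ethyl group on C7. Partner B is a ring of three carbons with a methyl group on C3 and a hydrogen on C2. In the product `CC[C@H:7]1[N:6]=[N:5][C@H:2]2C[C@:3]21C` the C7-C3 bond forms and the N5-C2 bond forms, so a new ring of five atoms sits fused to the small one.

Now the reasoning, which we retell before we look at any number. The forecaster reasoned that the double bond of the small ring would be unusually willing to react, and that bending its two carbons out of their places should cost it very little. It reasoned that the alkyl groups on both molecules would push electron density up, and it expected no pronounced push-pull bias from them. The forecaster concluded that the barrier should be low when counted from the complex of the two molecules.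

On the two new bonds, the forecaster argued that the carbon end of the dipole would usually be the closer one. It thought that the methyl group on the carbon that becomes quaternary would keep the incoming carbon somewhat further out, while the nitrogen end was expected to approach an open carbon. The two distances were expected to be close to each other, with the carbon-carbon one slightly the shorter. Finally, the forecaster inferred that a low barrier and a large release of energy should put the transition state early, and that both molecules would still look much like themselves there.

So much for the drawing; we turn to geometry. In the calculation the reacting atoms form a ring of five atoms at the saddle point, and the path has a single stage. The optimised saddle point has a C7-C3 distance of 2.31 Å at the transition state. On this carbon-carbon contact, the forecast of 2.35 Å for C7-C3 came out 0.04 Å too long, which counts as a hit. At the other end of the dipole we find an N5-C2 distance of 2.41 Å. The forecast of 2.40 Å for N5-C2 came out 0.01 Å too short, which counts as a hit. For scale, the finished ring shows a C7-C3 distance of 1.52 Å at the product end of the path and an N5-C2 distance of 1.46 Å.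

Next we ask what the climb costs, and for that we need a convention: what follows is electronic energy at ωB97X-D/def2-TZVP on geometries from B3LYP-D3(BJ)/def2-SVP in the gas phase wherever nothing else is named, with each barrier counted from the complex of the two partners. We can take the climb apart into what each molecule pays to reach its shape at the saddle point and what the two get back from one another: the 12.0 kcal/mol of electronic energy to distort partner A, the 7.3 kcal/mol of electronic energy to distort partner B and the electronic interaction energy of -12.6 kcal/mol between them add up to the barrier of 6.7 kcal/mol in electronic energy above the separated molecules at B3LYP-D3(BJ)/def2-SVP in the gas phase. Between the two costs, the electronic distortion energy of partner B at B3LYP-D3(BJ)/def2-SVP in the gas phase, 7.3 kcal/mol, is smaller than that of partner A, 12.0 kcal/mol. The end of the path lies at a -58.6 kcal/mol reaction energy in electronic energy between the minima at the two ends of the path at ωB97X-D/def2-TZVP//B3LYP-D3(BJ)/def2-SVP in the gas phase. From the complex, the computed climb is a barrier in electronic energy above the complex of the two partners at ωB97X-D/def2-TZVP//B3LYP-D3(BJ)/def2-SVP in the gas phase that comes to 15.0 kcal/mol. As to this height, the blind forecast of 6.0 kcal/mol for the barrier in electronic energy above the complex of the two partners at ωB97X-D/def2-TZVP//B3LYP-D3(BJ)/def2-SVP in the gas phase came out 9.0 kcal/mol too low.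

What remains is how far along the bonds are at the top. A word on the measures: bond orders are Wiberg bond orders in the IAO basis and charges are IAO charges, at B3LYP-D3(BJ)/def2-SVP. Among the bonds of the five-atom ring, the calculation finds a C3-C2 bond order of 1.61 at the transition state and an N6-N5 bond order of 2.30. For the new bonds, C7-C3 stands at 27% of its change in bond order, and N5-C2 stands at 21% of its change in bond order. Put into one figure, on average the two forming bonds stand at 24% of their change in bond order. Where the saddle point lies on the path is then our closing question: the blind forecast that the transition state would be early holds: the transition state is early.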